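Problem as set: take the step `[H]/[N:5]=[CH:9]/C(=C)[CH:6](C)[NH2:3]>>[H]/[N:3]=[C:6](\C)C(=C)[CH2:9][NH2:5]`, in which two hydrogens change places inside one molecule. How high is the barrier, and what is the reaction energy? The convention for the answer comes next. The energies are electronic energies at B3LYP-D3/TZVP in the gas phase, each side as the set optimised it: the energies and the saddle point come from the RGD1 data set, which assigned the saddle point to this reaction with a trained classifier and reports no path followed from it at a DFT level. Ours are the bond orders (Wiberg, IAO basis) and the IAO charges, at B3LYP-D3(BJ)/def2-SVP on the set's geometries.

Solution. Read the structures side by side. In the reactant H6 sits on C6 and H3 on N3; in the product the former H6 sits on C9 and the former H3 on N5. C6-H6 breaks, N3-H3 breaks, C9-H6 forms, N5-H3 forms. C6 and N3 are bonded to each other, C9 and N5 too, so with the two hydrogens the reacting atoms close a ring of six at the saddle point. The amine and imine functions swap carbons.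

What would one guess from this alone? The forecaster reasoned that both hydrogens would move in one event through a compact ring. It reasoned that a carbon-hydrogen bond would have to be cleaved without much help from polarity, so the barrier should exceed that of a plain proton transfer between heteroatoms. The forecaster thought that nitrogen lone pairs would support a bridging hydrogen better than carbon would. The new nitrogen-hydrogen bond should therefore be fairly short at the saddle point, while the new carbon-hydrogen bond was expected to be long.

How far has each bond come? The calculation gives C9-H6 at 1.40 Å and N5-H3 at 1.84 Å and C6-H6 at 1.75 Å and N3-H3 at 1.05 Å at the transition state. On the hydrogen at carbon: the forecast of 1.42 Å for C9-H6 is 0.02 Å longer than the calculated value and counts as a hit. On the hydrogen at nitrogen: the forecast of 1.30 Å for N5-H3 is 0.54 Å shorter than the calculated value. For the two forming bonds, the bond order of N5-H3 at the transition state, 0.13, is smaller than that of C9-H6, 0.51, and for the two breaking bonds, the bond order of N3-H3 at the transition state, 0.77, is larger than that of C6-H6, 0.28. In shares of change, C9-H6 has made 55% of its change in bond order at the transition state, and N5-H3 has made 12% of its change in bond order. For the four bonds as a set the calculation gives a synchronicity of 0.57 at the transition state.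

How high? The calculation gives a barrier of 65.0 kcal/mol above the reactant. On that height: the blind forecast of 39.0 kcal/mol for the barrier lies 26.0 kcal/mol under the calculated value. For the two sides the calculation gives a reaction energy that comes to -1.9 kcal/mol. The way back has a reverse barrier above the product that comes to 66.8 kcal/mol.

Answer: a barrier of 65.0 kcal/mol above the reactant at B3LYP-D3/TZVP; a reaction energy of -1.9 kcal/mol at B3LYP-D3/TZVP.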